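Student: What happens, bond by bond, in the step `C[N:4](N)[C:2]1(C)C[N:7]=[C:9]1N>>C[N:4](N)[C:9]1(N)[N:7]2C[C:2]21C`, and how high is its barrier?

Tutor: Start with what the drawing gives you. C2 carries a methyl group and N4, and N4 in turn carries a methyl group and an amino group. C9 is joined to C2, carries an amino group of its own and has a double bond to N7. A methylene carbon links N7 to C2. The reactant is therefore a four-membered ring, and the product has two three-membered rings that share one bond. Now read the changes: N4-C9 forms, C2-N7 forms, C2-N4 breaks and C9-N7 drops to a single bond.

From these structures one would expect N7 to attack C2 while N4 departs as the leaving group. The forecaster reasoned that C2-N4 would change before N4-C9. It pictured N4 swinging over to C9 only past the saddle point. The path should then run in two stages, with the last bond closing at the end. The forecaster expected a late transition state resembling the product, since C2-N7 should be largely made there with N4 far out. The forecaster guessed a value for the barrier from the cost of breaking a carbon-nitrogen single bond while building two three-membered rings.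

Now we can walk the path. For all that comes, the level is B3LYP-D3(BJ)/def2-SVP in the gas phase and the energies are given in electronic energy, unless something else is named; a barrier is counted from the minimum at the reactant end of the path. The bond orders are of Wiberg's kind, in the IAO basis and the charges are IAO charges.

Look at N4 and its distances to C2 and C9, and at N7 and its distance to C2. 3% into the stretch of the path in which the bonds change, the electronic energy at B3LYP-D3(BJ)/def2-SVP in the gas phase stands at 34.8 kcal/mol above the minimum at the reactant end of the path; N4-C9 is 2.12 Å long (bond order 0.08), C2-N7 is 2.12 Å long (0.02), C2-N4 is 1.62 Å long (0.86).

Keep your eye on the same three atom pairs. 49% into that stretch the energy stands at 82.9 kcal/mol; N4-C9 is 1.68 Å long (bond order 0.57), C2-N7 is 2.06 Å long (0.11), C2-N4 is 2.08 Å long (0.46).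

At 49% of that stretch the path is not yet at its end: the energy there lies 54.9 kcal/mol above the minimum at the product end of the path. The calculation gives a reaction energy in electronic energy between the minima at the two ends of the path at B3LYP-D3(BJ)/def2-SVP in the gas phase that comes to 28.0 kcal/mol.

Where does the transition state lie? The transition state lies at 54% of the stretch of the path in which the bonds change. The guess that N4 would swing over to C9 only past the saddle point does not hold: N4-C9 is already well on its way before it. C2-N7, barely begun just short of the saddle point, is less far along than the forecaster guessed. The blind forecast that the transition state would be late does not hold: judged by how far the bond changes have come at the transition state, 50% on average (under 40% early, over 60% late), the transition state is central; the per cent of the stretch says where it lies on the way, which is another measure.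

How high is the climb to that point? The calculation arrives at a barrier of 87.5 kcal/mol in electronic energy above the minimum at the reactant end of the path at ωB97M-V/def2-TZVP//B3LYP-D3(BJ)/def2-SVP in the gas phase. Along the path itself the figure is a barrier of 83.8 kcal/mol in electronic energy above the minimum at the reactant end of the path at B3LYP-D3(BJ)/def2-SVP in the gas phase. The blind forecast of 47.0 kcal/mol for the barrier in electronic energy above the minimum at the reactant end of the path at B3LYP-D3(BJ)/def2-SVP in the gas phase was 36.8 kcal/mol too low.

Do the bonds change together or one after the other? Along the path N4-C9 changes before C2-N7, and along the path C2-N7 lags behind C2-N4. Turning to C2-N4 and N4-C9, the blind forecast that C2-N4 would change before N4-C9 along the path stays open: the calculation does not settle it. The forecast that the path would run in two stages does not hold: the path has a single stage.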